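Bonds to account for in `CC[C:7](C)(C)[C:3](C)(N)[OH:4]>>C[C:3](N)=[O:4].CC[CH:7](C)C`: C7-H4 forms, O4-H4 breaks, C3-C7 breaks, and C3-O4 rises to a double bond. A class means here the same pattern of bonds that form, break or change their order, between the same elements; its members are steps of two public data sets, computed anew.

The reactant is a single neutral molecule, a hemiaminal. Note to self: C3 is the carbon to watch, with four single bonds, to a methyl group, to the nitrogen of an amino group, to O4 and to C7. O4 is the oxygen of the hydroxyl group, and H4 is its hydrogen. C7 is a quaternary carbon: besides C3 it holds two methyl groups and an ethyl group. No atom carries a formal charge as drawn. None of the bonds inside the methyl, amino and ethyl groups is on the list of changes, and neither are the bonds that tie these groups to C3 and C7.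

So H4 has to leave O4 and end up on C7, while C3 and C7 part company. In the reactant, H4, O4, C3 and C7 are a chain of atoms, with C7 and H4 at its two ends. At the saddle point the reacting atoms form a ring of four atoms: C3, O4, H4 and C7.

One molecule gives two. One product is acetamide, in which C3 has its new double bond to O4 and still bears the methyl and amino groups. The other is isopentane, in which C7 bears the former H4 in the place of C3.

Both barriers are electronic energies in the gas phase, counted from the minimum at the reactant end of the path, on geometries from B3LYP-D3(BJ)/def2-SVP. At M06-2X/def2-TZVP this step's barrier is 72.0 kcal/mol, at ωB97M-V/def2-TZVP 72.0 kcal/mol: a move by 0.0 kcal/mol. That move has a median of -0.3 kcal/mol in its class (194 steps computed alike) and runs from -1.2 kcal/mol to 0.0 kcal/mol in eight of ten: this step lies at the upper edge of that span. The class's median move, -0.3 kcal/mol, is small: what counts on a next step of this class computed alike is the allowance: the barrier at M06-2X/def2-TZVP with the median added came within 0.9 kcal/mol of the barrier at ωB97M-V/def2-TZVP in eight of ten or more of these steps. For this step too the sum came within the allowance: 71.7 kcal/mol, 0.3 kcal/mol from its barrier at ωB97M-V/def2-TZVP; with nothing added the two barriers lie 0.0 kcal/mol apart; this step is one of the 194 steps counted.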